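In `C[c:2]1[n:1][n:6](-c2ccc([N+](=O)[O-])cc2)[c:4](=O)[o:5]1>>C[C:2]#[N+:1][N-:6]c1ccc([N+](=O)[O-])cc1.O=[C:4]=[O:5]` a methyl group stands on C2, a phenyl group with a nitro group in the para position stands on N6, and C4 carries a carbonyl oxygen. N1 bears no substituent, and O5 is bonded to C2 and C4 alone.

As drawn, from left to right, this step is a loss of carbon dioxide from a 1,3,4-oxadiazol-2(3H)-one to a nitrile imine.

What does the molecule on the left hold? Its heterocycle has five ring atoms: C2, N1, N6, C4 and O5. Going round it, C2 is bonded to N1, N1 to N6, N6 to C4, C4 to O5, and O5 back to C2. The two nitrogens are neighbours, and O5 links the two ring carbons. The phenyl group is a second, separate ring, joined to the heterocycle through N6.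

Which bonds break? Two do: C2-O5 and N6-C4. C2-O5 breaks, and O5 parts from the carbon that bears the methyl group. N6-C4 breaks, and C4 parts from the nitrogen that bears the phenyl group. With two ring bonds gone, one molecule on the left gives two on the right. One fragment holds C2, N1 and N6; the other holds C4, O5 and the carbonyl oxygen.

Which connections stay in place? The bond between the two nitrogens is kept. The methyl group remains on its carbon, and the phenyl group remains on its nitrogen with the nitro group unchanged.

What is new on the right? The nitrile imine `C[C:2]#[N+:1][N-:6]c1ccc([N+](=O)[O-])cc1` is an open chain in which C2-N1 is drawn as a triple bond, N1 carries a formal positive charge and N6 a formal negative charge. In carbon dioxide, `O=[C:4]=[O:5]`, C4-O5 rises to a double bond, and C4 bears two double bonds to oxygen.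

Counted from the reactant at its lowest located minimum; in this class one molecule passes through the saddle point; all at B3LYP-D3(BJ)/def2-SVP, geometries and harmonic frequencies too, as an ideal gas at 298.15 K and 1 atm. A Gibbs free energy of activation adds to the electronic barrier the changes in zero-point energy, thermal enthalpy and, times minus the temperature, entropy. A correction of -5.5 kcal/mol leads from 52.9 kcal/mol in electronic energy to 47.4 kcal/mol in free energy. One molecule keeps its translation and nearly all its rotation: the entropy term alone comes to -2.8 kcal/mol. In the 83 reactions counted for this class the median correction is -5.0 kcal/mol, four in five from -5.7 kcal/mol to -4.2 kcal/mol; here it lies inside that range. For a further reaction of the class: its electronic barrier less 5.0 kcal/mol, margin 0.8 kcal/mol: enough in at least four of five counted reactions. What the median correction gives here, 47.9 kcal/mol, misses the computed 47.4 kcal/mol by 0.5 kcal/mol: inside the margin.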